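Which bonds have to be broken and made, between which labelled atoms, in the step `COC(=O)[C:5]1=[C:4](c2ccccc2)[O:2][C:9](=[O:8])[C:1]1=[O:6]>>COC(=O)[C:5]([C:4](c1ccccc1)=[O:2])=[C:1]=[O:6].[C-:9]#[O+:8]`, and what is each molecule on its two sides?

As drawn, from left to right, this step is a loss of carbon monoxide from a furan-2,3-dione to an alpha-oxoketene.

O2-C9 and C9-C1 break, leaving C9 bonded to O8 alone. No bond forms between atoms that were apart in the reactant; the new bonding on the product side lies between atoms already joined. O2-C4 rises to a double bond, C1-C5 rises to a double bond, and C5-C4 drops to a single bond. C9-O8, drawn double in the reactant, is a triple bond in the product, with a negative formal charge on C9 and a positive formal charge on O8.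

The reactant is one five-membered ring with a single ring oxygen, and it carries a phenyl group and a methyl ester group. Within this ring, O2 links C4 to C9, the carbonyl carbons C9 and C1 are neighbours, and C1 is joined to C5, which is doubly bonded to C4. C4 bears the phenyl group and C5 bears the methyl ester group.

The product side holds two molecules. One is carbon monoxide, made up of C9 and O8. The other is the alpha-oxoketene, an open chain apart from its phenyl ring. In it, C5 carries the methyl ester group and a benzoyl group, whose carbonyl consists of C4 and O2, and C5 is doubly bonded to C1, which in turn is doubly bonded to O6.

A reaction energy is the difference between the separate, relaxed molecules of the two sides; the comparison is of electronic energies in the gas phase; the geometries come from B3LYP-D3(BJ)/def2-SVP and stay the same at both levels. This step's reaction energy reads 22.0 kcal/mol at B3LYP-D3(BJ)/def2-SVP and 12.1 kcal/mol at ωB97M-V/def2-TZVP, a shift of -9.9 kcal/mol. For this class (350 counted steps), shifts run from -8.7 kcal/mol to -6.3 kcal/mol in eight cases of ten, with a median of -8.0 kcal/mol; among those counted, this step lies under that span. As to a further step of the class, its reaction energy at B3LYP-D3(BJ)/def2-SVP less 8.0 kcal/mol stands for the one at ωB97M-V/def2-TZVP, with a margin of 1.7 kcal/mol, as far as that span reaches from the median; such a margin covers the move from one level to the other and says nothing of the error left at the second. This step by the rule: 22.0 kcal/mol less 8.0 kcal/mol comes to 14.0 kcal/mol, against 12.1 kcal/mol at ωB97M-V/def2-TZVP, a gap of 1.9 kcal/mol, outside the margin.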